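Which bonds change in the step `C[CH:1]=[O:5].C/[N:9]=[CH:2]\N>>C[N:9]1[CH:1](C)[O:5][CH:2]1N`, and what does its barrier tell about a further step of its class? The bonds change in a ring of four atoms at the saddle point, made up of N9, C1, O5 and C2. The class of this step gathers steps that start from two molecules, drawn from a public data set and recomputed at one level, in each of which, as here, a carbon-nitrogen bond forms, a carbon-oxygen bond forms, a carbon-nitrogen double bond becomes a single bond and a carbon-oxygen double bond becomes a single bond. Of a structure only the changing bonds, and which of them have an atom in common, decide on membership; 9 non-hydrogen atoms is the largest member's size. One molecule, `C[CH:1]=[O:5]`, is acetaldehyde: C1 is its carbonyl carbon, bearing a methyl group and a hydrogen, and O5 is its carbonyl oxygen. The other, `C/[N:9]=[CH:2]\N`, is a formamidine: N9 carries a methyl group and is doubly bonded to C2, and C2 carries a hydrogen and an amino group. Two bonds form, N9-C1 and C2-O5, each joining an atom of one molecule to an atom of the other. C1-O5 drops to a single bond, and C2-N9 drops to a single bond. New in the product, `C[CH:1]1[O:5][CH:2](N)[N:9]1C`, is a four-membered ring of single bonds. C1 and C2 each now bear both oxygen and nitrogen, with the methyl group on C1 and the amino group on C2. N9 now bears three carbons, and O5 bears two. B3LYP-D3(BJ)/def2-SVP, gas phase, for energies, geometries and harmonic frequencies alike; in this class two molecules meet at the saddle point, and both barriers count from the separated molecules. No vibration is ever at rest; what all of them keep at absolute zero is the zero-point energy, and its change enters the barrier. A correction of +3.0 kcal/mol leads from this step's barrier of 25.0 kcal/mol in electronic energy to 28.0 kcal/mol with zero-point energy. +1.6 kcal/mol is the median correction over 46 of the class's steps, and +0.9 kcal/mol to +2.3 kcal/mol holds four in five of them; the step told here lies over that range. For a further step of the class: its electronic barrier plus 1.6 kcal/mol, margin 0.7 kcal/mol: enough in at least four of five counted steps. Applied here the rule yields 26.6 kcal/mol, the calculation 28.0 kcal/mol; that leaves 1.4 kcal/mol, which is outside the margin.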